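Which bonds have to be made and broken in `C[Se@:7](=[O:9])[C@:4]1(c2cccnc2)CC[CH2:8]1>>C[Se:7][OH:9].c1cncc([C:4]2=[CH:8]CC2)c1`, and what is each molecule on the two sides? As drawn, from left to right, this step is a selenoxide syn elimination. H8-O9 is new on the product side, H8-C8 and C4-Se7 are gone, and H8 is the atom that passes, from C8 to O9. C8-C4 rises to a double bond, and Se7-O9 drops to a single bond. The reactant is a cyclobutane. C4, a ring atom, carries Se7 and a pyridine ring, attached through a carbon separated from the ring nitrogen by one further ring carbon. C8, the ring neighbour of C4, is a methylene carbon bearing H8 and a second hydrogen, and the two remaining ring atoms are methylene carbons as well. Se7 carries a methyl group, C4 and, by a double bond, O9; Se7 is drawn as a stereocentre. One product is methaneselenenic acid, in which Se7 carries the methyl group and a hydroxyl group made of O9 and the former H8. The other is a cyclobutene whose double bond joins C4 to C8; C4 bears the pyridine ring and C8 one hydrogen. One set of geometries, optimised at B3LYP-D3(BJ)/def2-SVP, serves both levels; all energies are electronic energies in the gas phase; each reaction energy is taken between the separate, relaxed molecules of the two sides. From B3LYP/def2-SVP to B3LYP-D3(BJ)/def2-SVP this step's reaction energy goes from -5.7 kcal/mol to 5.3 kcal/mol, a shift of +11.0 kcal/mol; the reaction energy's sign turns between the two levels. For this class (99 counted steps), the shift has a median of +8.2 kcal/mol, eight of ten from +6.4 kcal/mol to +11.7 kcal/mol; this step, one of those counted, lies inside that span. As to a further step of the class, add 8.2 kcal/mol to the value at B3LYP/def2-SVP, and the result estimates its reaction energy at B3LYP-D3(BJ)/def2-SVP; the margin is 3.5 kcal/mol (how far the span above reaches from its median); that margin is on the change of level alone. On this step: -5.7 kcal/mol plus 8.2 kcal/mol gives 2.5 kcal/mol; the calculation at B3LYP-D3(BJ)/def2-SVP has 5.3 kcal/mol, a gap of 2.8 kcal/mol, inside the margin.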